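`[H]/[N:7]=[CH:6]/C[CH:1](N)[NH2:3]`

Both molecules are open chains on the same skeleton. C1 carries two amino groups and one hydrogen, H1. One of those amino nitrogens is N3, which holds H3. A methylene group links C1 to C6, the carbon of an imine whose nitrogen is N7. In the hydrogen member, `[H]/[N:7]=[CH:6]/C[CH:1](N)[NH2:3]`, C6 bears a hydrogen; in the methyl member, `[H]/N=C(\C)CC(N)N`, it bears a methyl group. Nothing else differs.

Which bonds have to change? H1 moves from C1 to C6, and H3 moves from N3 to N7. C6-H1 and N7-H3 form, while C1-H1 and N3-H3 break. C1-N3 rises to a double bond and C6-N7 drops to a single bond. The atoms C1, H1, C6, N7, H3 and N3 make up a ring of six atoms at the transition state. The group that varies stands on C6, an atom that gains a bond.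

What should that group do? The forecaster pictured H1 moving like a hydride toward the imine carbon. The forecaster reasoned that a methyl group would push electron density into the carbon-nitrogen double bond. C6 should then be a weaker acceptor of the incoming hydrogen. The forecaster argued that methyl would stabilize the double bond of the reactant more than the saturated carbon of the product. A transition state on the way to the product would then inherit part of that loss. The forecaster expected a further small cost from a methyl group on the very atom that must accept H1. The forecaster concluded that the hydrogen member would have the lower barrier. The gap was expected to stay within what separates two such imines.

The level is ωB97M-V/def2-TZVP//B3LYP-D3(BJ)/def2-SVP in the gas phase and the energies are given in electronic energy, unless something else is named; a barrier is counted from the minimum at the reactant end of the path. On the order of the two members, the blind forecast that the hydrogen member would have the lower barrier holds: the barrier in electronic energy above the minimum at the reactant end of the path at ωB97M-V/def2-TZVP//B3LYP-D3(BJ)/def2-SVP in the gas phase for the methyl member, 61.2 kcal/mol, is higher than that for the hydrogen member, 59.6 kcal/mol. In the calculation, the barrier in electronic energy above the minimum at the reactant end of the path at ωB97M-V/def2-TZVP//B3LYP-D3(BJ)/def2-SVP in the gas phase of the methyl member lies 1.6 kcal/mol above that of the hydrogen member. The blind forecast of 3.0 kcal/mol for the gap by which the hydrogen member would lie below the other, both barriers taken in electronic energy above the minimum at the reactant end of the path at ωB97M-V/def2-TZVP//B3LYP-D3(BJ)/def2-SVP in the gas phase, came out 1.4 kcal/mol too large, which counts as a hit.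

What do the two transition states look like? The saddle point of the hydrogen member has 1.50 Å for C6-H1 and 1.75 Å for N7-H3 and 1.74 Å for C1-H1 and 1.07 Å for N3-H3 at the transition state of the hydrogen member. That of the methyl member has 1.51 Å for C6-H1 and 1.71 Å for N7-H3 and 1.74 Å for C1-H1 and 1.07 Å for N3-H3 at the transition state of the methyl member. The bonds to ask about are those forming at the imine, where the group sits. At the imine nitrogen, N7-H3 at the transition state of the methyl member, 1.71 Å, is shorter than that bond at the transition state of the hydrogen member, 1.75 Å.

Bond orders are Wiberg bond orders in the IAO basis, at B3LYP-D3(BJ)/def2-SVP. Across the pair, the two members are about the same in the C6-H1 distance, the C1-H1 distance, the N3-H3 distance, the share of its change in bond order that C6-H1 has made, the share of its change in bond order that N7-H3 has made, the share of its change in bond order that C1-H1 has made and the share of its change in bond order that N3-H3 has made, all at the transition state. At the transition state of the hydrogen member, C6-H1 is further along than N7-H3, and at the transition state of the hydrogen member, C1-H1 is further along than N3-H3. At the transition state of the hydrogen member, N3-H3 and N7-H3 are about equally far along. The bonds of the methyl member come next. At the transition state of the methyl member, N7-H3 is less advanced than C6-H1, and at the transition state of the methyl member, C1-H1 is further along than N3-H3. N3-H3 and N7-H3 are about equally far along at the transition state of the methyl member. The transition state is early in both members.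

Where does the step end? The reaction energy in electronic energy between the minima at the two ends of the path at ωB97M-V/def2-TZVP//B3LYP-D3(BJ)/def2-SVP in the gas phase for the methyl member, -7.8 kcal/mol, is higher than that for the hydrogen member, -10.3 kcal/mol.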